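I start with what sits on the reacting atoms. The diene `CC[c:2]1[cH:1][cH:6][cH:8]o1` is a ring of five atoms with one oxygen in it. C2 bears the ethyl group and is bonded to the ring oxygen. C8 is bonded to the same ring oxygen and bears a hydrogen. C1 and C6 lie between them. The partner `C[N:5]=[O:4]` has a methyl group on N5, and N5 is doubly bonded to O4.

Now the bonds. C8-N5 forms. C2-O4 forms. C6-C1 rises to a double bond. N5-O4 drops to a single bond. The reacting atoms make a ring of six atoms at the saddle point, and the approach is exo. The product is `CC[C@]12C=C[C@H](O1)N(C)O2`, with the old ring oxygen as a bridge.

What would one expect for the energies? The forecaster reasoned that the ring diene gives up its special stabilization on addition. That should push the barrier up and make the reaction energy less negative than for an open-chain diene. The forecaster thought that the nitrogen-oxygen double bond is weak and reacts willingly. It reasoned that the ethyl group should bring the barrier down slightly. The forecaster concluded that the two new single bonds would outweigh these costs only narrowly.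

I need a convention before any energy: energies are given in electronic energy at ωB97M-V/def2-TZVP//B3LYP-D3(BJ)/def2-SVP in the gas phase, unless something else is named, and a barrier is counted from the separated molecules. For the climb to the saddle point I get a 19.8 kcal/mol barrier in electronic energy above the separated molecules at ωB97M-V/def2-TZVP//B3LYP-D3(BJ)/def2-SVP in the gas phase. The blind forecast of 17.0 kcal/mol for the barrier in electronic energy above the separated molecules at ωB97M-V/def2-TZVP//B3LYP-D3(BJ)/def2-SVP in the gas phase came out 2.8 kcal/mol too low. The product side comes with a -9.5 kcal/mol reaction energy in electronic energy between the separate, relaxed molecules of the two sides at ωB97M-V/def2-TZVP//B3LYP-D3(BJ)/def2-SVP in the gas phase. On that quantity, the blind forecast of -6.0 kcal/mol for the reaction energy in electronic energy between the separate, relaxed molecules of the two sides at ωB97M-V/def2-TZVP//B3LYP-D3(BJ)/def2-SVP in the gas phase came out 3.5 kcal/mol too high.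

Next question: from where do I count? The two partners can form a complex, and the same saddle point then shows a 22.9 kcal/mol barrier in electronic energy above the complex of the two partners at ωB97M-V/def2-TZVP//B3LYP-D3(BJ)/def2-SVP in the gas phase. At the geometry's own level, counted from the complex of the two partners the barrier in electronic energy at B3LYP-D3(BJ)/def2-SVP in the gas phase is 5.2 kcal/mol higher than counted from the separated molecules. Keep basis-set superposition in mind: with a double-zeta basis, partners that sit close use each other's basis functions, so the complex and the saddle point both come out a few kcal/mol too low relative to the separated molecules.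

Now the level of theory. I change only that, and keeping the structures of the saddle point and of the minima on both sides as B3LYP-D3(BJ)/def2-SVP gave them, the barrier in electronic energy above the separated molecules in the gas phase is 14.7 kcal/mol at B3LYP-D3(BJ)/def2-SVP, 13.3 kcal/mol at B3LYP-D3(BJ)/6-31G(d), 18.3 kcal/mol at B3LYP-D3(BJ)/def2-TZVP, 15.2 kcal/mol at PBE0-D3(BJ)/def2-TZVP and 19.8 kcal/mol at ωB97M-V/def2-TZVP. One shift I note separately: set against B3LYP-D3(BJ)/def2-SVP, B3LYP-D3(BJ)/def2-TZVP//B3LYP-D3(BJ)/def2-SVP raises the barrier, counted from the separated molecules, by 3.6 kcal/mol, both in electronic energy in the gas phase. Another one: set against B3LYP-D3(BJ)/def2-SVP, PBE0-D3(BJ)/def2-TZVP//B3LYP-D3(BJ)/def2-SVP moves the barrier, counted from the separated molecules, by 0.5 kcal/mol, which counts as about the same, both in electronic energy in the gas phase.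

Solvent comes at the end. For the polar medium, going from the gas phase to the SMD (solvation model based on density) continuum model of acetonitrile at B3LYP-D3(BJ)/def2-SVP, in electronic energy, lowers the barrier, counted from the separated molecules, by 1.4 kcal/mol. For the other medium, going from the gas phase to the SMD (solvation model based on density) continuum model of toluene at B3LYP-D3(BJ)/def2-SVP, in electronic energy, moves the barrier, counted from the separated molecules, by 0.5 kcal/mol, which counts as about the same.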